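In `CC(C)[C:6]([C:2](C)=[CH2:5])=[N+:4]=[N-:9]>>CC(C)[C:6]1=[C:2](C)[CH2:5][N:9]=[N:4]1`, an isopropyl group sits on C6 and a methyl group on C2, and C5 is a methylene end with two hydrogens. The step drawn here, read from left to right, is a 1,5-electrocyclisation of a vinyldiazo compound to a 3H-pyrazole. On the left, one open chain carries the reacting atoms: C5 is double-bonded to C2, C2 is singly bonded to C6, C6 is double-bonded to N4, and N4 is double-bonded to the terminal N9. As drawn, N4 bears a positive formal charge and N9 a negative one. The product on the right is drawn with no formal charges. The new bond C5-N9 forms between the two ends of that chain and closes a five-membered ring of C6, C2, C5, N9 and N4. C2-C6 rises to a double bond, C5-C2 drops to a single bond, and C6-N4 drops to a single bond. Nothing was optimised in a solvent model: the gas-phase geometries are kept, and the energy in such a model is computed on them as they are; every barrier is taken from the reactant at its lowest located minimum; one level serves throughout, B3LYP-D3(BJ)/def2-SVP, and the energies are electronic. The barrier of this step is 24.3 kcal/mol in a conductor-like polarizable continuum model of acetonitrile, 24.0 kcal/mol in the SMD (solvation model based on density) continuum model of acetonitrile: a change of -0.3 kcal/mol. In the class as counted, 97 steps, the barrier shifts by a median of -0.6 kcal/mol, in eight of ten steps by -0.7 kcal/mol to -0.3 kcal/mol; this step belongs to those counted and lies at the upper edge of that span. When a further step of the class is taken up, the barrier in the conductor-like model of acetonitrile less 0.6 kcal/mol serves as the estimate of the one in the SMD model of acetonitrile, the margin being 0.3 kcal/mol (so far does the span reach from its median); the margin tells how well the one model's barrier can stand in for the other's, nothing on either model's accuracy. With this step's own numbers the rule reads 24.3 kcal/mol less 0.6 kcal/mol, or 23.7 kcal/mol, and the calculation in the SMD model of acetonitrile has 24.0 kcal/mol, a distance of 0.3 kcal/mol, inside the margin; with nothing taken off the gap would be the same, 0.3 kcal/mol.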